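The forecaster thought first of the proline acid group and the imine nitrogen it would meet. The step as drawn is `c1ccc(c(c1)-n1cccc1)/[CH:11]=[N:7]/c1ccc(F)cc1.O=[C:5]([C@@H]1CCC[N:6]1[C:4]1=[CH:10]CCCC1)[OH:1]>>c1cccc(c1-n1cccc1)[C@H:11]([NH:7]c1ccc(F)cc1)[C@@H:10]1CCCC/[C:4]1=[N+:6]1\[C@H]([C:5](=O)[O-:1])CCC1`. The change drawn is an addition of a proline enamine to an imine. The substrate has a fluorophenyl group on N7 and a pyrrolyl-substituted phenyl ring on C11. In the cyclohexanone proline enamine, C4 is bonded to N6 and doubly bonded to C10, and the acid group holds H1 on O1. In the product C11-C10 and N7-H1 are new bonds and H1-O1 is lost. N6-C4 becomes a double bond, while C4-C10 and N7-C11 drop to single bonds. The product carries a positive charge on N6 and a negative charge on the carboxylate.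

The forecaster reasoned that the acid would help the imine by protonating it during the attack of C10 on C11. It assumed that the partners would be held in place beforehand and would need only to close their ring. It judged that the reaction would separate charge in the gas phase with only the nearby iminium and carboxylate to offset it. The forecaster thought that part of the attraction between the partners would have to be paid back. It also expected the aryl imine to be only moderately electrophilic. From these points the forecaster inferred a figure for the barrier.

For the proton, the forecaster reasoned that N7 would grow more basic as electron density built up there. It argued that an imine nitrogen under attack should be more basic than a carboxylate oxygen. It expected H1 to be shared by O1 and N7 in the transition state, with N7-H1 a little longer than H1-O1.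

Now the calculation. OrbMol v2 (a neural network potential) produced the energies and structures. Barriers count from the two partners' complex, in gas-phase electronic energy. The calculation gives this step a barrier of 17.0 kcal/mol. The blind guess of 11.0 kcal/mol for the barrier proved 6.0 kcal/mol too low. Next comes a 1.5 kcal/mol reaction energy between the path's two minima. Just one starting arrangement and conformer of the partners was followed.

Then the bonds themselves. The Wiberg bond orders were taken from GFN2-xTB. The new carbon-carbon link shows C11-C10 measuring 2.30 Å at the saddle and a C11-C10 bond order of 0.28, and the product has C11-C10 of length 1.59 Å at the path's product end. Around the enamine nitrogen, the saddle point has a C4-C10 bond order of 1.40 in the transition structure and an N6-C4 bond order of 1.35. The imine and the acid group show an N7-C11 bond order of 1.38 and an O1-C5 bond order of 1.41.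

For the proton on the nitrogen side, the saddle point shows an N7-H1 bond order of 0.79. The product has N7-H1 at 1.02 Å at the path's end, and the saddle point has N7-H1 measuring 1.05 Å at the transition state. The forecast of 1.30 Å for N7-H1 was 0.25 Å too long.

On the oxygen side, the saddle point shows an H1-O1 bond order of 0.10. The reactant has H1-O1 at 0.98 Å at the path's reactant end, and the saddle point has H1-O1 measuring 1.62 Å at the transition state. The forecast of 1.22 Å for H1-O1 proved 0.40 Å too short. The potential imitates ωB97M-V with def2-TZVPD. To match DFT on steps of this kind, the energy of the saddle point was lowered by three tenths of a kcal/mol. Electronic energies hold no zero-point energy, and a hydrogen moves in this step.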